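`N#Cc1ccc([C@@H:6]([CH:4]=[CH2:1])[S:5][C:3]#[N:2])cc1`

N2-C1 has to be made and S5-C6 has to be broken in `N#Cc1ccc([C@@H:6]([CH:4]=[CH2:1])[S:5][C:3]#[N:2])cc1>>N#Cc1ccc(/[CH:6]=[CH:4]/[CH2:1][N:2]=[C:3]=[S:5])cc1`. In the reactant, S5 links C3 to C6, and C6 carries the benzene ring and C4, which is doubly bonded to the terminal carbon C1. The chain runs N2, C3, S5, C6, C4, C1, and its two ends are the atoms that must join. The drawn bond changes do not stop at those two bonds. C3-S5 rises to a double bond, C6-C4 rises to a double bond, and C4-C1 drops to a single bond. N2-C3, drawn triple in the reactant, is drawn double in the product. C6 is a stereocentre on the left of the drawing and carries none on the right, while the cyano group on the benzene ring is drawn alike on both sides. The step drawn here, read from left to right, is a [3,3]-sigmatropic rearrangement of an allylic cyanate or thiocyanate to an isocyanate or isothiocyanate.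

The saddle point and the minima on both sides were optimised at B3LYP-D3(BJ)/def2-SVP, and at the saddle point the reacting atoms form a ring of six atoms. Every other level here is a single point on these optimised structures. That leaves open questions for this one step. How high is the barrier at each level? What reaction energy comes with it? How far does each barrier stand from the one at the level of the geometries?

The setting, unless another is named: electronic energy, B3LYP-D3(BJ)/def2-SVP, the gas phase; a barrier is measured from the reactant at its lowest located minimum. For the climb to the saddle point, the calculation arrives at a barrier of 12.2 kcal/mol at B3LYP-D3(BJ)/def2-SVP in the gas phase, in electronic energy, above the reactant at its lowest located minimum. The whole step comes out with a -17.9 kcal/mol reaction energy at B3LYP-D3(BJ)/def2-SVP in the gas phase, in electronic energy, between the reactant and the product, each at its lowest located minimum.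

Take the same functional name with another basis set next. Here the saddle point lies at a barrier of 12.6 kcal/mol at B3LYP-D3(BJ)/def2-TZVP//B3LYP-D3(BJ)/def2-SVP in the gas phase, in electronic energy, above the reactant at its lowest located minimum. The step itself has a -13.1 kcal/mol reaction energy at B3LYP-D3(BJ)/def2-TZVP//B3LYP-D3(BJ)/def2-SVP in the gas phase, in electronic energy, between the reactant and the product, each at its lowest located minimum. Set against B3LYP-D3(BJ)/def2-SVP, B3LYP-D3(BJ)/def2-TZVP//B3LYP-D3(BJ)/def2-SVP moves the barrier, counted from the reactant at its lowest located minimum, by 0.4 kcal/mol, which counts as about the same, both in electronic energy in the gas phase.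

Two levels with one functional name and two basis sets come next. The first of them yields a barrier of 20.1 kcal/mol at M06-2X/6-31G(d)//B3LYP-D3(BJ)/def2-SVP in the gas phase, in electronic energy, above the reactant at its lowest located minimum. Its value for the step is a -13.1 kcal/mol reaction energy at M06-2X/6-31G(d)//B3LYP-D3(BJ)/def2-SVP in the gas phase, in electronic energy, between the reactant and the product, each at its lowest located minimum. Set against B3LYP-D3(BJ)/def2-SVP, M06-2X/6-31G(d)//B3LYP-D3(BJ)/def2-SVP raises the barrier, counted from the reactant at its lowest located minimum, by 7.9 kcal/mol, both in electronic energy in the gas phase. The second yields a barrier of 21.1 kcal/mol at M06-2X/def2-TZVP//B3LYP-D3(BJ)/def2-SVP in the gas phase, in electronic energy, above the reactant at its lowest located minimum. For the step it has a -11.7 kcal/mol reaction energy at M06-2X/def2-TZVP//B3LYP-D3(BJ)/def2-SVP in the gas phase, in electronic energy, between the reactant and the product, each at its lowest located minimum. Set against B3LYP-D3(BJ)/def2-SVP, M06-2X/def2-TZVP//B3LYP-D3(BJ)/def2-SVP raises the barrier, counted from the reactant at its lowest located minimum, by 8.9 kcal/mol, both in electronic energy in the gas phase.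

Two levels remain, each with a functional and basis set of its own. The calculation with the first comes to a barrier of 20.7 kcal/mol at ωB97X-D/def2-SVP//B3LYP-D3(BJ)/def2-SVP in the gas phase, in electronic energy, above the reactant at its lowest located minimum. Beside it stands a -17.6 kcal/mol reaction energy at ωB97X-D/def2-SVP//B3LYP-D3(BJ)/def2-SVP in the gas phase, in electronic energy, between the reactant and the product, each at its lowest located minimum. Set against B3LYP-D3(BJ)/def2-SVP, ωB97X-D/def2-SVP//B3LYP-D3(BJ)/def2-SVP raises the barrier, counted from the reactant at its lowest located minimum, by 8.5 kcal/mol, both in electronic energy in the gas phase. The last single point supplies a barrier of 22.3 kcal/mol at ωB97M-V/def2-TZVP//B3LYP-D3(BJ)/def2-SVP in the gas phase, in electronic energy, above the reactant at its lowest located minimum. With it comes a -8.8 kcal/mol reaction energy at ωB97M-V/def2-TZVP//B3LYP-D3(BJ)/def2-SVP in the gas phase, in electronic energy, between the reactant and the product, each at its lowest located minimum. Set against B3LYP-D3(BJ)/def2-SVP, ωB97M-V/def2-TZVP//B3LYP-D3(BJ)/def2-SVP raises the barrier, counted from the reactant at its lowest located minimum, by 10.1 kcal/mol, both in electronic energy in the gas phase.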